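`[H]/N=[CH:4]\[C:3](=C)/[CH:2]=[CH:1]/C`

Let us begin with the bonds that have to be made and broken, C4-C1 and C3-C4, and here is the step as drawn: `[H]/N=[CH:4]\[C:3](=C)/[CH:2]=[CH:1]/C>>[H]/N=[CH:4]\[CH:1](C)[CH:2]=[C:3]=C`. Its class: steps of two public data sets, computed anew, in which bonds between the same elements form, break and change their order in the same pattern.

What do you have on the left? You have an open chain with three double bonds. At one end sits an imine: a nitrogen with its hydrogen, double-bonded to C4, and C4 carries one hydrogen of its own. A single bond joins C4 to C3. And C3? It bears no hydrogen; it holds a methylene end by a double bond, and a single bond joins it to C2. C2 and C1 share the third double bond of the chain. Each of them has one hydrogen, and C1 also bears a methyl group.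

Now trace the carbons for yourself: C4 is bonded to C3, C3 to C2, C2 to C1. A bond between C4 and C1 therefore joins the two ends of that run of four carbons. What has to change? C4-C1 forms and C3-C4 breaks, so the imine unit leaves C3 and ends up on C1. In the same step, C3-C2 rises to a double bond and C2-C1 drops to a single bond. No hydrogen changes its atom, and the carbon-nitrogen double bond stands on both sides of the arrow.

What is new on the right? You now have an allene, with C3 as its central carbon, double-bonded to C2 and to the methylene end. C1 now bears C4, C2, its methyl group and its hydrogen, all by single bonds.

And the reacting atoms at the saddle point? There, C1, C2, C3 and C4 form a ring of four atoms.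

Barriers from the minimum at the reactant end of the path, in electronic energy, in the gas phase, on geometries optimised at B3LYP-D3(BJ)/def2-SVP. At M06-2X/def2-TZVP this step's barrier is 90.9 kcal/mol, at ωB97M-V/def2-TZVP 93.6 kcal/mol: a move by +2.7 kcal/mol. In its class, 808 steps computed alike, the same change comes to +0.4 kcal/mol in the median and to between -1.1 kcal/mol and +2.2 kcal/mol in eight of ten: this step lies over the upper end of that span. Between M06-2X/def2-TZVP and ωB97M-V/def2-TZVP the class's median move is small, +0.4 kcal/mol: on a next step of this class computed alike it is the allowance that counts: 1.8 kcal/mol around the barrier at M06-2X/def2-TZVP with the median added, as in eight of ten or more of these steps. This step's own sum, 91.3 kcal/mol, misses its barrier at ωB97M-V/def2-TZVP by 2.3 kcal/mol: more than the allowance; with nothing added the two barriers lie 2.7 kcal/mol apart; this step is one of the 808 steps counted.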